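Two bonds have to be made in `O=[N+]([O-])c1ccc([C:2]#[N+:8][O-:3])cc1.N#C[C:1]#[C:9]C#N>>N#C[c:1]1[c:2](-c2ccc([N+](=O)[O-])cc2)[n:8][o:3][c:9]1C#N`: C2-C1 and O3-C9. None has to be broken as drawn: every pair of atoms joined on the left is still joined on the right. What changes in the old links is how they are drawn. On the left, C2-N8 and C1-C9 are triple bonds; on the right, both sit inside a ring. N8 carries a positive formal charge and O3 a negative one on the left, and neither carries a charge on the right.

The step drawn here, read from left to right, is a 1,3-dipolar cycloaddition of a nitrile oxide to an alkyne.

Take the two reactants in turn. In the first, a para-nitrophenyl ring stands on C2, and the chain runs C2, N8, O3, with O3 at its end. That puts carbon at one end of the three-atom unit and oxygen at the other. In the second, C1 and C9 are the two carbons of the triple bond, and each carries a cyano group. This molecule reads the same from either end, so the two carbons differ only in what they meet: C1 meets C2, and C9 meets O3. The new ring as drawn has five atoms: C1, C2, N8, O3 and C9. Read round it, O3 sits between N8 and C9. C1 and C9 each keep their cyano group, and C2 keeps its aryl ring.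

Now the ground rules for the numbers. The setting, unless another is named: electronic energy, B3LYP-D3(BJ)/def2-SVP, the gas phase, with a barrier measured from the complex of the two partners. The bond orders are of Wiberg's kind, in the IAO basis.

Two atom pairs are the ones to watch along the path: C2 with C1, and O3 with C9. 25% into the stretch of the path in which the bonds change, the electronic energy at B3LYP-D3(BJ)/def2-SVP in the gas phase stands at 15.3 kcal/mol above the complex of the two partners; C2-C1 is 2.32 Å long (bond order 0.19), O3-C9 is 2.24 Å long (0.19).

Where does the transition state lie? The transition state lies at 31% of the stretch of the path in which the bonds change.

How high is it? In the calculation the step has a 15.7 kcal/mol barrier at B3LYP-D3(BJ)/def2-SVP in the gas phase, in electronic energy, above the complex of the two partners. Beside it stands a 15.7 kcal/mol barrier at ωB97M-V/def2-TZVP//B3LYP-D3(BJ)/def2-SVP in the gas phase, in electronic energy, above the complex of the two partners.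

Is this transition state early or late? Early or late is judged here by the bond orders: on average the two forming bonds have come 21% of their way at the transition state (early under 40%, late over 60%), which makes it early; the place on the way, in per cent of the stretch, is a second measure. The path runs in one stage.

Back to the same two atom pairs, C2 with C1 and O3 with C9, now on the far side of the transition state. 98% into the stretch of the path in which the bonds change, the electronic energy at B3LYP-D3(BJ)/def2-SVP in the gas phase stands at 48.3 kcal/mol below the complex of the two partners; C2-C1 is 1.52 Å long (bond order 1.12), O3-C9 is 1.45 Å long (1.05). The path goes on beyond the point at 98% of that stretch: the energy there is still 18.8 kcal/mol above the minimum at the product end of the path. The step as drawn carries a reaction energy of -67.1 kcal/mol at B3LYP-D3(BJ)/def2-SVP in the gas phase, in electronic energy, between the minima at the two ends of the path. B3LYP-D3(BJ)/def2-SVP puts this step's reaction energy too high: on the same geometries ωB97M-V/def2-TZVP gives -77.8 kcal/mol.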